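`CC(=O)[N-:1]/[N+:5](C)=[N:8]/C.CO[C:2]#[C:7]C`

Which way round does the methoxy alkyne add to this chain of three nitrogens?

Let me sharpen that into one question: does N1, the nitrogen with the acetyl group, bond to the alkyne carbon with the methoxy group or to the alkyne carbon with the methyl group?

Start with the two molecules, and keep the labels in view. The chain is `CC(=O)[N-:1]/[N+:5](C)=[N:8]/C`. N1 carries the acetyl group and the formal negative charge. N5, in the middle, carries a methyl group and the formal positive charge. N8, at the other end, carries a methyl group and is double-bonded to N5. The alkyne is `CO[C:2]#[C:7]C`. C2 carries the methoxy group, C7 carries the methyl group, and a triple bond joins them.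

Each end of the chain has to find a carbon, and there are two ways to pair them. Path 1 is drawn as `CC(=O)[N-:1]/[N+:5](C)=[N:8]/C.CO[C:2]#[C:7]C>>CO[C:2]1=[C:7](C)[N:8](C)[N:5](C)[N:1]1C(C)=O`. Here N8-C7 and N1-C2 form. Walk round its product, `CO[C:2]1=[C:7](C)[N:8](C)[N:5](C)[N:1]1C(C)=O`, and you meet N1, N5, N8, C7, C2, and then N1 again. Path 2 is drawn as `CC(=O)[N-:1]/[N+:5](C)=[N:8]/C.CO[C:2]#[C:7]C>>CO[C:2]1=[C:7](C)[N:1](C(C)=O)[N:5](C)[N:8]1C`. Here N8-C2 and N1-C7 form. Its product is `CO[C:2]1=[C:7](C)[N:1](C(C)=O)[N:5](C)[N:8]1C`, and the walk now goes N1, N5, N8, C2, C7. Each product has a five-membered ring of three nitrogens and two carbons. On each path N8-N5 drops to a single bond, and the triple bond between C2 and C7 ends as a double bond. The two products differ in the neighbour of the acetyl-bearing nitrogen: the methoxy carbon on path 1, the methyl carbon on path 2.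

Three questions stay open. How far have the new bonds come at each transition state? How high is each barrier? And what separates the two transition states besides their height?

On each path the reacting atoms form a ring of five atoms at the transition state. To follow the new bonds we need a measure: the bond orders are of Wiberg's kind, in the IAO basis, at B3LYP-D3(BJ)/def2-SVP. Take path 1 and its pair of bonds: N8-C7 has covered 30% of the way to its product bond order at the transition state of path 1, and N1-C2 has covered 24% of the way to its product bond order. Now take path 2 and its own pair: N8-C2 has covered 36% of the way to its product bond order at the transition state of path 2, and N1-C7 has covered 26% of the way to its product bond order. Placed on the whole journey from reactants to product, the transition state is early in both paths.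

Heights come next. What follows is electronic energy at ωB97M-V/def2-TZVP on geometries from B3LYP-D3(BJ)/def2-SVP in the gas phase, with each barrier counted from the separated molecules, wherever nothing else is named. In the calculation, from path 1 to path 2 the barrier in electronic energy above the separated molecules at ωB97M-V/def2-TZVP//B3LYP-D3(BJ)/def2-SVP in the gas phase goes up by 1.7 kcal/mol, from 12.5 kcal/mol to 14.2 kcal/mol.

With both heights in place comes the verdict: path 1 is favoured over path 2, of the paths computed.

Now the third question. Do the two saddle points differ in how much bond change they have made? The two paths are about the same in the mean share of their change in bond order that the two forming bonds have made and the synchronicity, all at the transition state.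

What about the two products, with the acetyl-bearing nitrogen beside the methoxy carbon in one and beside the methyl carbon in the other? As computed, the reaction energy in electronic energy between the separate, relaxed molecules of the two sides at ωB97M-V/def2-TZVP//B3LYP-D3(BJ)/def2-SVP in the gas phase on path 1, -71.8 kcal/mol, is lower than that on path 2, -69.1 kcal/mol.

One closing comparison puts the two barriers side by side again: the barrier in electronic energy above the separated molecules at B3LYP-D3(BJ)/def2-SVP in the gas phase on path 2, 8.1 kcal/mol, is higher than that on path 1, 5.1 kcal/mol.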